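Student: In this rearrangement a hydroxyl group and a hydrogen both end up on the alkene; how do I follow that along the path, and where does the top of the climb lie?

Tutor: Begin with the ring of atoms in which the bonds change. Trace it in the labelled reactant `NC(N)(C[CH:3]=[CH2:5])[C:1](O)([OH:4])[OH:8]`: from C1 to O8, from O8 to H8, across to C5, along the alkene to C3, across to O4, and from O4 back to C1. That makes a ring of six reacting atoms at the transition state. C1 is the carbon that carries three hydroxyl groups, and O4 and O8 belong to two of them. C3 and C5 are the two alkene carbons, C5 being the terminal methylene end.

Now compare with the product `NC(N)(C[CH:3]([OH:4])[CH3:5])[C:1](O)=[O:8]` and list what must happen. Two bonds form: C5-H8 forms, which turns the methylene end into a methyl group, and C3-O4 forms, which puts the hydroxyl group on C3. Two bonds break: O8-H8 breaks, and C1-O4 breaks. Around them, C1-O8 rises to a double bond, so C1 ends as the carbon of a carboxylic acid group, and C3-C5 drops to a single bond.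

That leaves open questions. Where on the path does the transition state lie? How far has each of the four bonds come there? Does the path run in one stage or in several? How high is the barrier?

Two conventions are needed to read what comes next: bond orders are Wiberg bond orders in the IAO basis, and energies are given in electronic energy at B3LYP-D3(BJ)/def2-SVP in the gas phase, unless something else is named, and a barrier is counted from the minimum at the reactant end of the path.

Take the shape of the path to start with: the path has a single stage. As for the location of the top, the transition state lies at 40% of the stretch of the path in which the bonds change.

At that place, look at H8 between its two partners, O8 and C5, and at O4 between its two carbons, C1 and C3. The calculation finds that at 40% of the stretch of the path in which the bonds change the electronic energy at B3LYP-D3(BJ)/def2-SVP in the gas phase is 48.9 kcal/mol above the minimum at the reactant end of the path, with C5-H8 at 1.26 Å (bond order 0.57), C3-O4 at 2.00 Å (0.37), O8-H8 at 1.40 Å (0.29), C1-O4 at 1.55 Å (0.71).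

Which changes have come further there, those at the hydrogen or those at the oxygen O4? For the new bond to hydrogen, C5-H8 is further along than C3-O4 at the transition state, and C5-H8 is further along than C1-O4 at the transition state. For the old bond to hydrogen, O8-H8 is further along than C3-O4 at the transition state, and at the transition state, O8-H8 is further along than C1-O4. Is the saddle point then close to one end of the reaction? In the computed bond orders, judged by how far the bond changes have come, the transition state is central.

Next, move on toward the product end and look again at the same four bonds, above all at O4 and at the two carbons it stands between. There, at 77% of the stretch of the path in which the bonds change the electronic energy at B3LYP-D3(BJ)/def2-SVP in the gas phase is 20.8 kcal/mol above the minimum at the reactant end of the path, with C5-H8 at 1.09 Å (bond order 0.90), C3-O4 at 1.60 Å (0.84), O8-H8 at 1.86 Å (0.04), C1-O4 at 1.86 Å (0.29).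

What remains is the height of the climb. The path itself has a barrier of 48.9 kcal/mol in electronic energy above the minimum at the reactant end of the path at B3LYP-D3(BJ)/def2-SVP in the gas phase. On the same geometries, the second computed value is a barrier of 52.5 kcal/mol in electronic energy above the minimum at the reactant end of the path at ωB97M-V/def2-TZVP//B3LYP-D3(BJ)/def2-SVP in the gas phase.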